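Student: How high is the barrier for closing this ring, and how much does that figure vary from one calculation to the next?

Tutor: In `[CH:6]#[N+:4][CH2-:9].COC(=O)[CH:8]=[C:3](C)C>>COC(=O)[C@@H:8]1[CH2:9][N:4]=[CH:6][C:3]1(C)C` the bonds to be made are C6-C3 and C9-C8, and C3-C8 drops to a single bond. Nothing is broken off: every atom that enters the step stays in the product. Let us read the two reactants atom by atom. The three-atom chain is `[CH:6]#[N+:4][CH2-:9]`. C6 carries one hydrogen and a triple bond to N4. N4 bears a formal plus charge and has a single bond to C9, and C9 is a methylene end with a formal minus charge. So the chain has two carbon ends, C6 and C9, with the nitrogen between them. The other reactant is `COC(=O)[CH:8]=[C:3](C)C`. C8 bears one hydrogen and the methyl ester group, C3 bears two methyl groups, and a double bond joins the two carbons. Each end of the chain takes one carbon of that double bond: C6 goes to C3, and C9 goes to C8. Now count the atoms around the ring of the product, `COC(=O)[C@@H:8]1[CH2:9][N:4]=[CH:6][C:3]1(C)C`: C3, C6, N4, C9 and C8 make five. This five-membered ring holds one carbon-nitrogen double bond in the place of the chain's triple bond, and the formal charges are gone. C3 has four carbon neighbours: its two methyl groups, C6 and C8. C6 keeps its hydrogen, and C9 is still a methylene, now lying between N4 and C8. The ester group and both methyl groups keep all their own bonds as drawn. The whole change runs over one saddle point, and its height is your question.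

Each number in a solvent rests on single points at the gas-phase geometries, in electronic energy at B3LYP-D3(BJ)/def2-SVP, and is set against the gas phase; the barrier is counted from the complex of the two partners; up to 0.5 kcal/mol counts as about the same. The calculation gives this step a barrier of 9.0 kcal/mol in the gas phase. The conductor-like model lowers the barrier by 0.9 kcal/mol in acetonitrile and lowers it by 0.5 kcal/mol in toluene: the second counts as about the same as in the gas phase. SMD lowers the barrier by 0.7 kcal/mol in acetonitrile and lowers it by 0.5 kcal/mol in toluene: the second counts as about the same as in the gas phase. Which of the two continuum models is used, the conductor-like one or SMD, moves the barrier by no more than 0.5 kcal/mol for either solvent. Charges are IAO charges. The labelled atoms are C6, N4 and C9 of the three-atom chain and C3 and C8 of the carbon-carbon double bond; C6-C3 and C9-C8 form, and C3-C8 drops to a single bond. At the transition state the labelled atoms bear 0.20 e less charge, signs aside, than at the reactant end of the path. In every 100 steps computed alike whose labelled atoms bear over 0.10 e less charge, signs aside, at the transition state, acetonitrile in the conductor-like model lowers the barrier in 30, raises it in 35 and leaves it about the same in 35: this step belongs to the 30 with the lower barrier; in SMD acetonitrile lowers this step's barrier.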